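A: Start with the drawn reactant, `CCO[C:9]([S:6][CH2:4][CH:1]=[CH2:2])=[CH2:7]`. C9 carries the ethoxy group, is joined to S6, and has a double bond to the methylene end C7. S6 also holds the allyl group through the methylene C4. Next to C4 stands C1, and the second double bond runs from C1 to the methylene end C2.

B: So two double bonds are linked through C9, S6 and C4. What has to change?

A: C7-C2 forms and S6-C4 breaks. C9-S6 rises to a double bond, and so does C4-C1, while C7-C9 and C1-C2 each drop to a single bond. The drawn product is `CCO[C:9](=[S:6])[CH2:7][CH2:2][CH:1]=[CH2:4]`, with the ethoxy group still on C9.

B: Then where is the fork, if both paths change the same bonds?

A: It lies in the name of the transition state. The reacting atoms C7, C9, S6, C4, C1 and C2 form a ring of six atoms, and one path goes through a chair, the other through a boat.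

B: What would one expect from the structures alone?

A: The forecaster reasoned that the chair would keep the two pi systems staggered. It reasoned that the boat would suffer eclipsing and a close contact between the central atoms C9 and C1. The forecaster argued that the ethoxy group on C9 would worsen that contact. It thought that the long bonds to sulfur would ease the penalty on the boat. The forecaster expected that the chair would have the lower barrier. It judged that the gap would be reduced by the soft sulfur linkage, and it guessed a figure for that gap. For the energies, barriers are counted from the reactant at its lowest located minimum; unless something else is named they are given in electronic energy, in the gas phase, at ωB97M-V/def2-TZVP//B3LYP-D3(BJ)/def2-SVP. The blind forecast that the chair path would have the lower barrier holds: the barrier in electronic energy above the reactant at its lowest located minimum at ωB97M-V/def2-TZVP//B3LYP-D3(BJ)/def2-SVP in the gas phase on the chair path, 24.4 kcal/mol, is lower than that on the boat path, 28.8 kcal/mol. As for the size of the margin, the blind forecast of 3.0 kcal/mol for the gap by which the chair path would lie below the other, both barriers taken in electronic energy above the reactant at its lowest located minimum at ωB97M-V/def2-TZVP//B3LYP-D3(BJ)/def2-SVP in the gas phase, came out 1.4 kcal/mol too small, which counts as a hit.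

B: Put the two barriers side by side for me in one line.

A: The barrier in electronic energy above the reactant at its lowest located minimum at ωB97M-V/def2-TZVP//B3LYP-D3(BJ)/def2-SVP in the gas phase of the chair path lies 4.4 kcal/mol below that of the boat path, and the chair path is favoured over the boat path, of the paths computed.

B: The geometries came from another functional. What do the barriers look like there?

A: The barrier in electronic energy above the reactant at its lowest located minimum at B3LYP-D3(BJ)/def2-SVP in the gas phase on the boat path, 20.3 kcal/mol, is higher than that on the chair path, 16.9 kcal/mol.

B: Both paths end at the same drawn product. What does the calculation give for the overall reaction?

A: The reaction energy in electronic energy between the separate, relaxed molecules of the two sides at ωB97M-V/def2-TZVP//B3LYP-D3(BJ)/def2-SVP in the gas phase on the boat path, -16.1 kcal/mol, and that on the chair path, -16.1 kcal/mol, are about the same.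

B: Then to the transition states themselves. What do they look like?

A: By bond order is meant the Wiberg bond order in the IAO basis, at B3LYP-D3(BJ)/def2-SVP. The transition state is central in both paths, and the two paths are about the same in the share of its change in bond order that C7-C2 has made and the share of its change in bond order that S6-C4 has made, all at the transition state.

B: Give me the distances of the two bonds in question, chair first.

A: The optimised chair structure has C7-C2 at 2.25 Å and S6-C4 at 2.29 Å at the chair transition state. Its boat counterpart has C7-C2 at 2.34 Å and S6-C4 at 2.37 Å at the boat transition state.

B: Which of the two bonds has come further in the boat?

A: At the boat transition state, S6-C4 is further along than C7-C2.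

B: And does the C7-C2 distance at the transition state go along with the barrier in this pair?

A: In this pair the lower barrier in electronic energy above the reactant at its lowest located minimum at ωB97M-V/def2-TZVP//B3LYP-D3(BJ)/def2-SVP in the gas phase goes with the shorter C7-C2 distance at the transition state.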